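Two bonds have to change outright in `C/[CH:6]=[CH:5]\[CH2:7][O:9]/[CH:1]=[CH:4]/C(N)=O>>C[C@H:6]([CH:5]=[CH2:7])[C@H:4](C(N)=O)[CH:1]=[O:9]`: C4-C6 forms and O9-C7 breaks. Everything else is a shuffle of double bonds along one chain. I read the reactant the way I read any substrate on a scheme. O9 is an ether oxygen with a carbon on each side. On one side stands C1, double-bonded to C4, and C4 carries the primary amide group. On the other side stands C7, a methylene carbon joined to C5, and C5 is double-bonded to C6, which carries the methyl group. So the chain runs C4, C1, O9, C7, C5, C6, with a double bond at each end of it. The new bond C4-C6 joins the two ends, and the bond that breaks, O9-C7, is the middle bond of the chain.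

Now the bookkeeping. O9 keeps C1 as its one neighbour, so C1-O9 rises to a double bond and C4-C1 drops to a single bond. At the other end of the chain, C7-C5 rises to a double bond and C5-C6 drops to a single bond. That makes two double bonds in the reactant, C4-C1 and C5-C6, and two in the product, C1-O9 and C7-C5. The amide group stays as drawn throughout.

What comes out is an aldehyde at C1 and a terminal alkene across C5 and C7. C4 now holds the amide group, C1, C6 and one hydrogen; C6 holds the methyl group, C5, C4 and one hydrogen. Both are stereocentres in `[CH2:7]=[CH:5][C@@H:6](C)[C@@H:4]([CH:1]=[O:9])C(N)=O`. The reactant as drawn has none: its methyl group and C7 stand cis across C5-C6, and its O9 and amide group stand trans across C4-C1. Reactant and product are both open chains. At the saddle point the reacting atoms form a ring of six atoms, a boat, with the amide carbonyl group s-cis to the reacting C4-C1 double bond. So how high is that saddle point?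

Each number in a solvent rests on single points at the gas-phase geometries, in electronic energy at B3LYP-D3(BJ)/def2-SVP, and is set against the gas phase; the barrier is counted from the minimum at the reactant end of the path; up to 0.5 kcal/mol counts as about the same. For this step the calculation gives a barrier of 31.3 kcal/mol in the gas phase. With the conductor-like model, acetonitrile lowers the barrier by 1.3 kcal/mol; toluene lowers it by 0.7 kcal/mol. With SMD, acetonitrile lowers the barrier by 0.7 kcal/mol; toluene lowers it by 0.3 kcal/mol: the second counts as about the same as in the gas phase. Between the conductor-like model and SMD the barrier differs most for acetonitrile: by 0.6 kcal/mol, SMD's being the higher. Charges are IAO charges. The labelled atoms are C1, C4, C5, C6, C7 and O9, the atoms of the chain as drawn: at them C4-C6 forms, O9-C7 breaks, C1-O9 and C7-C5 each rise to a double bond, and C4-C1 and C5-C6 each drop to a single bond. Signs aside, the labelled atoms bear 0.14 e more charge at the transition state than at the reactant end of the path. Of every 100 steps computed alike whose labelled atoms bear over 0.10 e more charge, signs aside, at the transition state, acetonitrile in the conductor-like model lowers the barrier in 64, leaves it about the same in 20 and raises it in 16: this step is one of the 64 with the lower barrier; in SMD acetonitrile lowers this step's barrier.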